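For the step `COc1cccc(/[C:6]([CH3:9])=[CH:7]/[CH:4]=[O:2])c1>>COc1cccc([C:6](=[CH2:9])/[CH:7]=[CH:4]\[OH:2])c1`, how high is the barrier at each level of theory, and by how much does each level differ from the level at which the geometries were found?

The bond H9-O2 has to form and the bond H9-C9 has to break. In the drawing, H9 sits on the methyl carbon C9, and C9 is bonded to C6. C6 carries the benzene ring and a double bond to C7; C7 is joined to the aldehyde carbon C4, and C4 carries O2 in a double bond. So H9 leaves one end of a chain of five heavy atoms, C9, C6, C7, C4 and O2, and arrives at the other end. The double bonds of the chain shift with it: C9-C6 rises to a double bond, C6-C7 drops to a single bond, C7-C4 rises to a double bond and C4-O2 drops to a single bond. C9 becomes a methylene end, and O2 becomes the oxygen of a hydroxyl group on C4. The methoxy group stands on the benzene ring, meta to the chain, and no bond of the ring or of that group changes in the drawing.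

The step drawn here, read from left to right, is a [1,5] sigmatropic shift of hydrogen from a methyl group, cis to the carbonyl group, to the oxygen of an enone or enal, giving a dienol.

The saddle point and the minima on both sides were optimised at B3LYP-D3(BJ)/def2-SVP, in the gas phase. Each of the other levels is a single point on those geometries, with no new optimisation. That leaves open questions. How high is the barrier at the geometry's own level? What do the other levels give for this saddle point? What reaction energy does each level give? And by how much does each barrier differ from the one at the geometry's own level?

Energies are given in electronic energy at B3LYP-D3(BJ)/def2-SVP in the gas phase, unless something else is named, and a barrier is counted from the reactant at its lowest located minimum. The passage of H9 from C9 to O2 meets a barrier in electronic energy above the reactant at its lowest located minimum at B3LYP-D3(BJ)/def2-SVP in the gas phase that comes to 26.5 kcal/mol. Now the other levels, taken one exchange at a time. With the functional kept and the basis set exchanged, the calculation arrives at a barrier in electronic energy above the reactant at its lowest located minimum at B3LYP-D3(BJ)/def2-TZVP//B3LYP-D3(BJ)/def2-SVP in the gas phase that comes to 27.2 kcal/mol. With the basis set kept and the functional exchanged, the same geometries carry a barrier in electronic energy above the reactant at its lowest located minimum at ωB97X-D/def2-SVP//B3LYP-D3(BJ)/def2-SVP in the gas phase that comes to 28.2 kcal/mol. With functional and basis set both exchanged, the calculation on those geometries yields a barrier in electronic energy above the reactant at its lowest located minimum at M06-2X/6-31G(d)//B3LYP-D3(BJ)/def2-SVP in the gas phase that comes to 30.6 kcal/mol.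

What of the two ends of the step, `COc1cccc(/C(C)=C/C=O)c1` and `C=C(/C=C\O)c1cccc(OC)c1`? The two sides are separated by a reaction energy of 8.3 kcal/mol in electronic energy between the separate, relaxed molecules of the two sides at B3LYP-D3(BJ)/def2-SVP in the gas phase. Exchanging the basis set alone brings a reaction energy of 7.6 kcal/mol in electronic energy between the separate, relaxed molecules of the two sides at B3LYP-D3(BJ)/def2-TZVP//B3LYP-D3(BJ)/def2-SVP in the gas phase. Exchanging the functional alone brings a reaction energy of 8.4 kcal/mol in electronic energy between the separate, relaxed molecules of the two sides at ωB97X-D/def2-SVP//B3LYP-D3(BJ)/def2-SVP in the gas phase. Exchanging both brings a reaction energy of 10.3 kcal/mol in electronic energy between the separate, relaxed molecules of the two sides at M06-2X/6-31G(d)//B3LYP-D3(BJ)/def2-SVP in the gas phase.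

There remains each barrier set against the geometry's own level, in the same order. Take the exchanged basis set first. Going from B3LYP-D3(BJ)/def2-SVP to B3LYP-D3(BJ)/def2-TZVP//B3LYP-D3(BJ)/def2-SVP, in electronic energy in the gas phase, moves the barrier, counted from the reactant at its lowest located minimum, by 0.7 kcal/mol, which counts as about the same. The exchanged functional comes next. Going from B3LYP-D3(BJ)/def2-SVP to ωB97X-D/def2-SVP//B3LYP-D3(BJ)/def2-SVP, in electronic energy in the gas phase, raises the barrier, counted from the reactant at its lowest located minimum, by 1.7 kcal/mol. Then comes the level with both exchanged. Going from B3LYP-D3(BJ)/def2-SVP to M06-2X/6-31G(d)//B3LYP-D3(BJ)/def2-SVP, in electronic energy in the gas phase, raises the barrier, counted from the reactant at its lowest located minimum, by 4.1 kcal/mol.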